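The fluoro member: `O=[C:8]=[CH:4]F.Fc1cc(F)cc([CH:7]=[O:9])c1>>O=[C:8]1[C@@H:4](F)[C@H:7](c2cc(F)cc(F)c2)[O:9]1`

The bromo member: `O=[C:8]=[CH:4]Br.Fc1cc(F)cc([CH:7]=[O:9])c1>>O=[C:8]1[C@@H:4](Br)[C@H:7](c2cc(F)cc(F)c2)[O:9]1`

Taken from left to right as drawn, the one reaction is a [2+2] cycloaddition of a ketene with a carbonyl compound to a beta-lactone and so is the other.

Same in both: the aldehyde on the left-hand side, C7 its carbonyl carbon and O9 its oxygen, with C7 carrying a phenyl ring that has two fluorine substituents. Its partner on that side is a ketene, and I'll keep the labels straight like this: C8 is the ketene carbon that holds the ketene's own oxygen, C4 is the ketene carbon that holds the halogen. The right-hand side of each member is a single molecule built on a four-membered lactone ring. Bond bookkeeping, once for both members: two new bonds, C4-C7 and C8-O9. C4-C8 drops to a single bond and C7-O9 drops to a single bond. Going round the ring, the atoms are C4, C7, O9 and C8. The one group changed is the halogen: fluorine in the fluoro member, bromine in the bromo member. Where it sits: on the left-hand side directly on C4 of the ketene, on the right-hand side directly on C4 of the ring, between C8 and C7. So on both sides it is on an atom whose bonds change.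

In the solvent model no structure is relaxed again: reactants and products stand as optimised in the gas phase; the level B3LYP-D3(BJ)/def2-SVP and electronic energy are common to the four reaction energies; one definition serves both members: right-hand side less left-hand side, taken between the separate, relaxed molecules of the two sides; lower means further towards the negative; at 1.0 kcal/mol or less apart, two reaction energies are too close to call.

The reaction energies in the gas phase are -40.0 kcal/mol (the fluoro member) and -32.0 kcal/mol (the bromo member), so that the fluoro member lies 8.0 kcal/mol lower.

Taken in a conductor-like polarizable continuum model of acetonitrile, the reaction energy is -40.3 kcal/mol in the fluoro member's case and -32.4 kcal/mol in the bromo member's; the fluoro member's reaction energy is the lower of the two, by 7.9 kcal/mol.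

Run the bromo member's reaction forwards and the fluoro member's backwards, on paper: the energy of that exchange is the bromo member's reaction energy less the fluoro member's.

From the gas phase to the conductor-like model of acetonitrile, -0.3 kcal/mol is the shift of the fluoro member's reaction energy and -0.4 kcal/mol that of the bromo member's: the difference goes from +8.0 kcal/mol to +7.9 kcal/mol, a change of 0.1 kcal/mol.

For 461 pairs from 357 reactions of the class, a reaction energy shifts by 0.5 kcal/mol in the median, a difference by 0.3 kcal/mol (sizes only); eight in ten differences change by 0.8 kcal/mol at most; a lower member is named in the gas phase in 393 pairs; in the conductor-like model of acetonitrile that member stays lower in 383, gives way in none, and the call is too close in 10; that count includes this pair.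

If a further pair from the class is to be judged, take the difference in the conductor-like model of acetonitrile to be its value in the gas phase: within 0.8 kcal/mol of that value eight times out of ten; the lower member stays the lower in 383 of 393 pairs that can be ranked; one reaction energy alone shifts by 0.5 kcal/mol in the median, more than the 0.3 kcal/mol of a difference but short of double; the 0.8 kcal/mol reflects how the differences scatter, not how accurate the continuum model is.

Held against that rule, this pair's difference changes by 0.1 kcal/mol, within the rule's 0.8 kcal/mol; the ranking is the same both times: the fluoro member lies lower in the gas phase and in the conductor-like model of acetonitrile.

How often such an estimate holds was counted on some computed cases of the class; for further cases it may hold less often.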